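Look at this drawing with me, and start with the groups on the atoms that react: `FC(F)(F)[C:4](=[O:7])[N-:6][N+:9]#[C:5]c1ccccc1>>FC(F)(F)[c:4]1[o:7][c:5](-c2ccccc2)[n:9][n:6]1`. As drawn, from left to right, this step is a ring closure of an N-acyl nitrile imine to a 1,3,4-oxadiazole. What sits where on the left? C4 is a carbonyl carbon: it carries O7 by a double bond, a trifluoromethyl group, and N6. N6 bears the formal negative charge and is joined to N9, which bears the formal positive charge. N9 is tied by a triple bond to C5, and C5 carries a phenyl group. Follow the chain and you read O7, C4, N6, N9, C5, with O7 and C5 at its two ends. What do you find on the right? A neutral oxadiazole, whose ring has five atoms: one oxygen, two nitrogens and two carbons. The two nitrogens are neighbours, and the oxygen stands between the two carbons. Which bond is new? C5-O7 forms, and it closes the ring. Which bond is gone? None breaks; what remains for you to read is a change of drawn bond order. Write the ring with alternating single and double bonds. C4-O7 drops to a single bond. N6-C4 rises to a double bond. C5-N9, triple on the left, is a double bond on the right. N6 and N9 carry no formal charge in the product. The geometries come from B3LYP-D3(BJ)/def2-SVP and stay the same at both levels; a reaction energy is the difference between the reactant and the product, each at its lowest located minimum; all energies are electronic energies in the gas phase. The reaction energy of this step is -33.3 kcal/mol at M06-2X/def2-TZVP, -37.0 kcal/mol at ωB97M-V/def2-TZVP: a shift of -3.7 kcal/mol. Over 134 counted steps of this class, the median shift is -3.3 kcal/mol, with eight of ten between -3.6 kcal/mol and -3.1 kcal/mol; this step is among those counted and lies under that span. On a further step of the class, the estimate of the reaction energy at ωB97M-V/def2-TZVP is the value at M06-2X/def2-TZVP less 3.3 kcal/mol, allowing 0.3 kcal/mol (how far that span reaches from its median); it is the shift's spread that the margin measures: how near either level comes to the true value is another matter. On this step: -33.3 kcal/mol less 3.3 kcal/mol gives -36.6 kcal/mol, against -37.0 kcal/mol at ωB97M-V/def2-TZVP; the two values lie 0.4 kcal/mol apart, outside the margin.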